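How high is the barrier of this step, and how much does that number depend on the level of theory?

Let us begin with the drawing, because a good deal can be read from it: `C[C:1](C)=[CH:5][CH:8]=[O:6].C1CO[CH:3]=[CH:4]C1>>C[C:1]1(C)[CH:5]=[CH:8][O:6][C@H:3]2OCCC[C@@H:4]12`. In the left-hand molecule, C1 carries two methyl groups and a double bond to C5. C5 is joined to C8, the aldehyde carbon, and C8 has a double bond to O6. In the second molecule, C3 and C4 share a double bond and belong to a ring of six atoms as drawn. C3 carries the ring oxygen, and C4 carries a ring methylene group.

As drawn, from left to right, this step is a hetero-Diels-Alder reaction of a heterodiene with an alkene.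

Comparing the two sides tells us what must happen. Two bonds form: C1-C4 joins the dimethyl carbon to the ring, and O6-C3 joins the aldehyde oxygen to the carbon that bears the ring oxygen. C1-C5, C8-O6 and C4-C3 each drop to a single bond, while C5-C8 rises to a double bond. At the saddle point the reacting atoms form a ring of six atoms, and its shape is endo.

That leaves three open questions. How high does the saddle point stand above the separated molecules? How far does that number differ from level to level? What happens to the reaction energy across those levels?

The saddle point and the minima on both sides were optimised at B3LYP-D3(BJ)/def2-SVP, and every other level below is a single point on those structures. The level is B3LYP-D3(BJ)/def2-SVP in the gas phase, the energies are given in electronic energy and a barrier is counted from the separated molecules, unless something else is named. On these structures, the step has a 21.3 kcal/mol barrier at B3LYP-D3(BJ)/def2-SVP in the gas phase, in electronic energy, above the separated molecules. Its two sides are separated by a reaction energy of -27.4 kcal/mol at B3LYP-D3(BJ)/def2-SVP in the gas phase, in electronic energy, between the separate, relaxed molecules of the two sides.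

Now we can go through the other levels, one functional after another. The calculation with M06-2X/6-31G(d) comes to a 24.3 kcal/mol barrier at M06-2X/6-31G(d)//B3LYP-D3(BJ)/def2-SVP in the gas phase, in electronic energy, above the separated molecules. The same single point provides a reaction energy of -35.7 kcal/mol at M06-2X/6-31G(d)//B3LYP-D3(BJ)/def2-SVP in the gas phase, in electronic energy, between the separate, relaxed molecules of the two sides. In electronic energy in the gas phase, the change from B3LYP-D3(BJ)/def2-SVP to M06-2X/6-31G(d)//B3LYP-D3(BJ)/def2-SVP raises the barrier, counted from the separated molecules, by 3.0 kcal/mol.

Keeping that functional and changing the basis set brings us to a 25.2 kcal/mol barrier at M06-2X/6-311+G(d,p)//B3LYP-D3(BJ)/def2-SVP in the gas phase, in electronic energy, above the separated molecules. Beside it stands a reaction energy of -32.1 kcal/mol at M06-2X/6-311+G(d,p)//B3LYP-D3(BJ)/def2-SVP in the gas phase, in electronic energy, between the separate, relaxed molecules of the two sides. In electronic energy in the gas phase, the change from B3LYP-D3(BJ)/def2-SVP to M06-2X/6-311+G(d,p)//B3LYP-D3(BJ)/def2-SVP raises the barrier, counted from the separated molecules, by 3.9 kcal/mol.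

The next functional also comes with two basis sets. Its first entry is a 19.9 kcal/mol barrier at PBE0-D3(BJ)/def2-SVP//B3LYP-D3(BJ)/def2-SVP in the gas phase, in electronic energy, above the separated molecules, paired with a reaction energy of -35.7 kcal/mol at PBE0-D3(BJ)/def2-SVP//B3LYP-D3(BJ)/def2-SVP in the gas phase, in electronic energy, between the separate, relaxed molecules of the two sides. In electronic energy in the gas phase, the change from B3LYP-D3(BJ)/def2-SVP to PBE0-D3(BJ)/def2-SVP//B3LYP-D3(BJ)/def2-SVP lowers the barrier, counted from the separated molecules, by 1.4 kcal/mol.

Its second entry is a 22.6 kcal/mol barrier at PBE0-D3(BJ)/def2-TZVP//B3LYP-D3(BJ)/def2-SVP in the gas phase, in electronic energy, above the separated molecules, paired with a reaction energy of -30.9 kcal/mol at PBE0-D3(BJ)/def2-TZVP//B3LYP-D3(BJ)/def2-SVP in the gas phase, in electronic energy, between the separate, relaxed molecules of the two sides. In electronic energy in the gas phase, the change from B3LYP-D3(BJ)/def2-SVP to PBE0-D3(BJ)/def2-TZVP//B3LYP-D3(BJ)/def2-SVP raises the barrier, counted from the separated molecules, by 1.3 kcal/mol.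

One level remains. Here the step has a 26.5 kcal/mol barrier at ωB97M-V/def2-TZVP//B3LYP-D3(BJ)/def2-SVP in the gas phase, in electronic energy, above the separated molecules. The two sides are separated by a reaction energy of -30.7 kcal/mol at ωB97M-V/def2-TZVP//B3LYP-D3(BJ)/def2-SVP in the gas phase, in electronic energy, between the separate, relaxed molecules of the two sides. In electronic energy in the gas phase, the change from B3LYP-D3(BJ)/def2-SVP to ωB97M-V/def2-TZVP//B3LYP-D3(BJ)/def2-SVP raises the barrier, counted from the separated molecules, by 5.2 kcal/mol.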